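Good morning, and let us start from the drawing: `C[CH:7]=[O:4].N[CH:6]=O>>C[CH:7]([OH:4])[C:6](N)=O`. What sits at the reacting atoms? On the left, `C[CH:7]=[O:4]` is acetaldehyde: its carbonyl carbon C7 carries a methyl group and a hydrogen, and O4 is the oxygen double-bonded to it. Beside it you see formamide, `N[CH:6]=O`: its carbonyl carbon C6 carries an amino group, a doubly bonded oxygen and the hydrogen H6. So you have two carbonyl carbons, one with a carbon neighbour and one with a nitrogen neighbour, and the hydrogen that reacts sits on the formamide carbon. A class means here the same pattern of bonds that form, break or change their order, between the same elements; its members are steps of two public data sets, computed anew.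

Which bonds change, then? Put the two sides of the arrow next to each other and you can read them off. C6-H6 breaks, so formamide gives up the hydrogen on its carbonyl carbon. O4-H6 forms: that hydrogen ends on the aldehyde oxygen. C7-C6 forms, a new carbon-carbon bond between the two molecules. C7-O4 drops to a single bond. How many atoms take part in these changes? Four: C7, O4, H6 and C6, and at the saddle point these reacting atoms form a ring of four atoms. What stays untouched? The methyl group and the hydrogen on C7, and the amino group and the doubly bonded oxygen on C6, stand on the same atoms on both sides of the arrow. What is new in the product, `C[CH:7]([OH:4])[C:6](N)=O`? A hydroxyl group on C7, and C6 as the carbonyl carbon of an amide, bonded to C7 where H6 stood.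

Geometries from B3LYP-D3(BJ)/def2-SVP; on them electronic energies in the gas phase, barriers from the separated molecules. Between B3LYP/def2-SVP and B3LYP-D3(BJ)/def2-SVP this step's barrier moves by -4.1 kcal/mol: from 77.2 kcal/mol to 73.1 kcal/mol. The 89 steps of its class computed alike show -4.8 kcal/mol in the median for that change, eight of ten between -6.6 kcal/mol and -3.8 kcal/mol: this step lies inside that span. A next step of this class computed alike: its barrier at B3LYP/def2-SVP plus the class's median, give or take 1.8 kcal/mol, is what to expect at B3LYP-D3(BJ)/def2-SVP: it held in eight of ten or more of these steps. This step's own sum, 72.4 kcal/mol, misses its barrier at B3LYP-D3(BJ)/def2-SVP by 0.7 kcal/mol: within the allowance; taken as it is, the barrier at B3LYP/def2-SVP misses that at B3LYP-D3(BJ)/def2-SVP by 4.1 kcal/mol; this step is one of the 89 steps counted.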